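`CC(C)(C)[C:4]1=[CH:5][C@:9]2(Cl)[C:2](=O)[O:8][C@H:7]1[CH:3]=[CH:11]2>>O=[C:2]=[O:8].CC(C)(C)[c:4]1[cH:7][cH:3][cH:11][c:9](Cl)[cH:5]1`

`O=[C:2]1[O:8][C@H:7]2[CH:3]=[CH:11][C@:9]1(Cl)[CH:5]=[C:4]2c1ccccn1>>O=[C:2]=[O:8].Cl[c:9]1[cH:11][cH:3][cH:7][c:4](-c2ccccn2)[cH:5]1`

One class holds both reactions shown: taken from left to right as drawn, either one is a retro-Diels-Alder loss of carbon dioxide from the bicyclic adduct of a 2-pyrone and an alkyne.

One group separates the two reactions: C4 bears a tert-butyl group in the tert-butyl member and a 2-pyridyl group, joined through the ring carbon next to nitrogen, in the 2-pyridyl member. The left-hand side of each reaction is one bicyclic molecule. Its six-membered carbon ring runs through C4, C5, C9, C11, C3 and C7, and C9, which carries chlorine, is linked to C7 by a bridge of the carbonyl carbon C2 and the oxygen O8. The right-hand side of each reaction is two molecules: carbon dioxide, which holds C2 and O8, and a benzene ring built from the six ring carbons.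

In both members two bonds break, C9-C2 and C7-O8, and no new bond joins atoms that were unconnected on the left. O8-C2 rises to a double bond. C9-C11, C9-C5, C3-C7 and C7-C4, drawn single on the left, gain double-bond character as bonds of the benzene ring. C11-C3 and C5-C4, drawn double on the left, become bonds of that same ring.

On the left-hand side the changed group sits on C4, an atom in neither broken bond but bonded directly to C7, one end of C7-O8. On the right-hand side it sits on the benzene ring, with C5 standing between C4 and the chlorine-bearing C9.

Lower means further towards the negative; at 1.0 kcal/mol or less apart, two reaction energies are too close to call; both reaction energies are defined alike: the difference between the separate, relaxed molecules of the two sides, with the left-hand side subtracted; the same structures, optimised at B3LYP-D3(BJ)/def2-SVP, are used for both kinds of energy, and the harmonic frequencies come from that level; what is compared throughout is the reaction energy at B3LYP-D3(BJ)/def2-SVP in the gas phase; free energy is meant at 298.15 K, with each molecule as an ideal gas at 1 atm; one molecule ends as two in both reactions: translation and rotation are gained at the cost of vibration, a gain of entropy that the free energy counts and the electronic energy does not.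

In electronic energy the reaction energy of the tert-butyl member is -49.1 kcal/mol and that of the 2-pyridyl member -50.0 kcal/mol; with a difference of 0.9 kcal/mol no lower member is named.

The tert-butyl member has a reaction energy of -62.4 kcal/mol in free energy, the 2-pyridyl member one of -63.5 kcal/mol; the two differ by 1.1 kcal/mol, with the 2-pyridyl member the lower.

The 2-pyridyl member's reaction energy less the tert-butyl member's equals the energy of an exchange on paper, in which the 2-pyridyl member's reaction runs forwards and the tert-butyl member's backwards.

As the kind of energy changes, the tert-butyl member's reaction energy shifts by -13.3 kcal/mol, the 2-pyridyl member's by -13.5 kcal/mol: the difference goes from -0.9 kcal/mol to -1.1 kcal/mol, a change of 0.2 kcal/mol.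

From 247 reactions of this class 329 pairs were formed and counted: 0.4 kcal/mol is the median size of a difference's change, 13.4 kcal/mol that of a reaction energy's shift; in eight pairs out of ten the change is 0.8 kcal/mol or less; ranking is possible in electronic energy for 250 pairs: in free energy the ranking comes out the same in 216, opposite in none, too close to call in 34; this pair was itself counted for the class.

For one more pair from the class, no correction is applied: the difference in electronic energy is taken over in free energy, and eight times out of ten that misses by 0.8 kcal/mol or less; of the 250 ranked pairs the ranking survives in 216; single reaction energies are shifted at least twice as much, 13.4 kcal/mol against 0.4 kcal/mol in the median; the counts compare one setting with the other and give no verdict on the harmonic treatment.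

This pair: a change of 0.2 kcal/mol in the difference, within the 0.8 kcal/mol that covers eight pairs in ten; in electronic energy no lower member can be named, while in free energy the 2-pyridyl member lies lower.

How often such an estimate holds was counted on some computed cases of the class; for further cases it may hold less often.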